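`CN=[C:5]=[N:8]C1CCC1.C[C:7](=[O:4])[OH:9]`

N8-H9 and C5-O4 have to be made and O9-H9 has to be broken in `CN=[C:5]=[N:8]C1CCC1.C[C:7](=[O:4])[OH:9]>>C/N=[C:5](/[NH:8]C1CCC1)[O:4][C:7](C)=[O:9]`. The step drawn here, read from left to right, is an addition of a carboxylic acid to a carbodiimide over a ring of six, giving the O-acylisourea. The carbodiimide `CN=[C:5]=[N:8]C1CCC1` carries a methyl group on one nitrogen and a cyclobutyl group on the other, N8, and its central carbon, C5, is joined to each nitrogen by a double bond. The acid `C[C:7](=[O:4])[OH:9]` is acetic acid: C7 is its carboxyl carbon and bears a methyl group, O4 is its carbonyl oxygen, O9 is its hydroxyl oxygen, and H9 is the hydrogen on O9. The product side holds one molecule, `C/N=[C:5](/[NH:8]C1CCC1)[O:4][C:7](C)=[O:9]`. C5-O4 is the new bond that links the carbon frameworks of the two partners. N8-H9 is the other new bond, and it holds the hydrogen that O9 carries on the reactant side. With H9 and the cyclobutyl group on N8, N8-C5 drops to a single bond. O4-C7 drops to a single bond, and C7-O9 rises to a double bond: O9 is the carbonyl oxygen of the acetyl group in the product, and O4 is the bridge from that group to C5. Every atom on both sides is drawn with no formal charge. In this class two molecules become one; everything here is at B3LYP-D3(BJ)/def2-SVP in the gas phase, the geometries and harmonic frequencies too; both reaction energies are taken between the separate, relaxed molecules of the two sides, the reactant side's energy being taken off the product side's; 298.15 K, every species an ideal gas at 1 atm. A correction of +14.9 kcal/mol leads from this step's reaction energy of -20.7 kcal/mol in electronic energy to -5.8 kcal/mol in free energy. The entropy term alone comes to +12.9 kcal/mol: the product is one molecule where two moved and turned freely, and that motion is now vibration; the rest of the correction, +2.0 kcal/mol, is zero-point energy and thermal enthalpy. Whatever the class, over 22,021 computed steps in which two molecules become one, the largest with 28 non-hydrogen atoms, around a median of +18.1 kcal/mol, four in five of the corrections lie from +16.1 kcal/mol to +19.7 kcal/mol; where no class is known, add 18.1 kcal/mol to the electronic reaction energy and keep a margin of 2.0 kcal/mol. That count is mostly of cycloadditions, though, and a whole class of any kind can lie outside its margin, often at about 15 kcal/mol. Counting this class alone, 49 steps give a median correction of +15.1 kcal/mol, four in five between +14.5 kcal/mol and +16.5 kcal/mol; the step told here stands inside that range. For a further step of the class: add 15.1 kcal/mol to its electronic reaction energy to obtain the one in free energy; margin 1.4 kcal/mol (how far that range reaches from its median); the two margins come from how far the corrections scatter; the error of the level itself is in neither. On this step, by the count of molecules alone, -20.7 kcal/mol plus 18.1 kcal/mol gives -2.6 kcal/mol, 3.2 kcal/mol from the computed -5.8 kcal/mol: outside the count's margin of 2.0 kcal/mol. The class's rule, worked likewise: -20.7 kcal/mol plus 15.1 kcal/mol gives -5.6 kcal/mol, 0.2 kcal/mol from the computed -5.8 kcal/mol, inside the class's margin of 1.4 kcal/mol; here the class's rule comes nearer.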